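Two bonds have to be made in `N#CC[N:4]=[N+:5]=[N-:9].CC(=O)OC[C:1]1=[CH:7]CCC1>>CC(=O)OC[C@:1]12CCC[C@H:7]1[N:9]=[N:5][N:4]2CC#N`: N4-C1 and N9-C7. No bond is drawn as breaking outright. The step drawn here, read from left to right, is a 1,3-dipolar cycloaddition of an azide to an alkene. Before trusting any number, a sceptic checks who is who: N4 carries the cyanomethyl group, N9 is the bare end of the azide, C1 carries the acetoxymethyl group and C7 carries one hydrogen. In the same step C1-C7 drops to a single bond and N4-N5 drops to a single bond. At the saddle point the reacting atoms N4, N5, N9, C7 and C1 form a ring of five atoms. That saddle point and the minima on both sides were optimised at B3LYP-D3(BJ)/def2-SVP.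

What has to be known next? How high does the saddle point stand, where do the products lie, and how much of either answer depends on the level at which the energy is taken? Energies are given in electronic energy at B3LYP-D3(BJ)/def2-SVP in the gas phase and a barrier is counted from the separated molecules, unless something else is named.

Start with the level of the geometry itself, where the calculation gives an 8.0 kcal/mol barrier above the separated molecules, in electronic energy at B3LYP-D3(BJ)/def2-SVP in the gas phase. The product side needs its own number, and for it the calculation arrives at a reaction energy that comes to -36.5 kcal/mol between the separate, relaxed molecules of the two sides, in electronic energy at B3LYP-D3(BJ)/def2-SVP in the gas phase.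

Can one level be taken on trust? Exchange the basis set and see. The saddle point now carries a 7.3 kcal/mol barrier above the separated molecules, in electronic energy at B3LYP-D3(BJ)/6-31G(d)//B3LYP-D3(BJ)/def2-SVP in the gas phase. For the step as a whole, the single points yield a reaction energy that comes to -36.9 kcal/mol between the separate, relaxed molecules of the two sides, in electronic energy at B3LYP-D3(BJ)/6-31G(d)//B3LYP-D3(BJ)/def2-SVP in the gas phase. How large is the shift in the barrier, and in which direction? In electronic energy in the gas phase, the change from B3LYP-D3(BJ)/def2-SVP to B3LYP-D3(BJ)/6-31G(d)//B3LYP-D3(BJ)/def2-SVP moves the barrier, counted from the separated molecules, by 0.7 kcal/mol: the two values count as about the same.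

One level remains to be questioned. What does it make of the saddle point? Here the calculation yields a 12.3 kcal/mol barrier above the separated molecules, in electronic energy at M06-2X/6-31G(d)//B3LYP-D3(BJ)/def2-SVP in the gas phase. And of the two sides of the reaction? The single points come to a reaction energy that comes to -42.5 kcal/mol between the separate, relaxed molecules of the two sides, in electronic energy at M06-2X/6-31G(d)//B3LYP-D3(BJ)/def2-SVP in the gas phase. What, then, is the shift against the geometry's own level? In electronic energy in the gas phase, the change from B3LYP-D3(BJ)/def2-SVP to M06-2X/6-31G(d)//B3LYP-D3(BJ)/def2-SVP raises the barrier, counted from the separated molecules, by 4.3 kcal/mol. Outside that comparison, ωB97M-V/def2-TZVP, which benchmarks usually find more accurate, gives this step a barrier of 15.8 kcal/mol and a reaction energy of -37.9 kcal/mol on the same geometries.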